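I start with what is drawn. `CN(C)C(=O)[C@@H]1C[C@:3]2(C)[N:5]=[CH:9][C@H:1]1[N:6]=[N:8]2` is the dimethylcarbamoyl member. C3 carries a methyl group, and it is bonded to N5 and N8. C1 carries N6, C9 and one hydrogen. The ring carbon next to C1 carries the dimethylcarbamoyl group. Now the hydrogen member, `C[C@@:3]12CC[C@@H:1]([CH:9]=[N:5]1)[N:6]=[N:8]2`. It has the methyl group on C3 and the bridge of N6 and N8 as well. Its ring carbon next to C1 has a hydrogen in place of the group. That is the one change. It sits next to a reacting atom, on no reacting atom itself.

I write the step out: `CN(C)C(=O)[C@@H]1C[C@:3]2(C)[N:5]=[CH:9][C@H:1]1[N:6]=[N:8]2>>CN(C)C(=O)[C@@H]1C[C:3](C)=[N:5][CH:9]=[CH:1]1.[N:6]#[N:8]`. Two bonds break, C3-N8 and N6-C1. N6 and N8 leave as dinitrogen. C3-N5 rises to a double bond. C1-C9 rises to a double bond. C9-N5 drops to a single bond. N6-N8 rises to a triple bond. The carbon that carries the group keeps its four bonds.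

What would the group do from there? The forecaster reasoned that the group would act only indirectly. It expected a mild inductive pull to raise slightly the cost of loosening N6-C1. It argued that the driving force would be common to both members. The forecaster concluded that the two barriers would lie very close together, with the hydrogen member marginally lower.

Barriers are counted from the reactant at its lowest located minimum; unless something else is named they are given in electronic energy, in the gas phase, at ωB97M-V/def2-TZVP//B3LYP-D3(BJ)/def2-SVP. Now the two barriers: the blind forecast that the two barriers would come out about the same does not hold: the barrier in electronic energy above the reactant at its lowest located minimum at ωB97M-V/def2-TZVP//B3LYP-D3(BJ)/def2-SVP in the gas phase for the dimethylcarbamoyl member, 12.0 kcal/mol, is higher than that for the hydrogen member, 10.8 kcal/mol. The blind forecast of 0.6 kcal/mol for the gap between the two barriers in electronic energy above the reactant at its lowest located minimum at ωB97M-V/def2-TZVP//B3LYP-D3(BJ)/def2-SVP in the gas phase came out 0.6 kcal/mol too small. Set side by side, the barrier in electronic energy above the reactant at its lowest located minimum at ωB97M-V/def2-TZVP//B3LYP-D3(BJ)/def2-SVP in the gas phase of the dimethylcarbamoyl member lies 1.2 kcal/mol above that of the hydrogen member.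

Now I look at each transition state. Bond orders are Wiberg bond orders in the IAO basis, at B3LYP-D3(BJ)/def2-SVP. The group stands next to C1. The bond to ask about is N6-C1, with C3-N8 beside it. N6-C1 and C3-N8 are about equally far along at the transition state of the dimethylcarbamoyl member. I turn to the other member: N6-C1 and C3-N8 are about equally far along at the transition state of the hydrogen member. The two members are about the same in the mean share of their change in bond order that the two breaking bonds have made, the share of its change in bond order that C3-N8 has made, the share of its change in bond order that N6-C1 has made and the synchronicity, all at the transition state. The transition state is early in both members.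

Where does the step end? The reaction energy in electronic energy between the separate, relaxed molecules of the two sides at ωB97M-V/def2-TZVP//B3LYP-D3(BJ)/def2-SVP in the gas phase for the hydrogen member, -34.3 kcal/mol, and that for the dimethylcarbamoyl member, -34.2 kcal/mol, are about the same. I end with the barriers at the geometry's own method: the barrier in electronic energy above the reactant at its lowest located minimum at B3LYP-D3(BJ)/def2-SVP in the gas phase for the hydrogen member, 7.1 kcal/mol, and that for the dimethylcarbamoyl member, 7.9 kcal/mol, are about the same.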